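`COC(=O)c1cccc([C:8]#[N+:7][S-:9])c1.Cl[C:4]#[CH:2]`

The reacting atoms are best read from the inside outward. In the sulfur-bearing partner, C8 carries a benzene ring, and that ring bears a methyl ester group, with one ring carbon lying between the two points of attachment. Next to C8 stands N7, which has the formal positive charge, and N7 is joined to the terminal atom S9, which has the formal negative charge. The chlorine-bearing partner is a two-carbon chain: C4 carries the chlorine, C2 carries the hydrogen, and a triple bond joins them. The reaction as drawn is `COC(=O)c1cccc([C:8]#[N+:7][S-:9])c1.Cl[C:4]#[CH:2]>>COC(=O)c1cccc(-[c:8]2[n:7][s:9][c:4](Cl)[cH:2]2)c1`. As drawn, from left to right, this step is a 1,3-dipolar cycloaddition of a nitrile sulfide to an alkyne.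

Two bonds form in this step, C8-C2 and S9-C4, and each joins an end of one partner to an end of the other. C8-N7 and C2-C4 are drawn as triple bonds on the left of the arrow, and on the right both stand in the new ring. The product as drawn holds a five-membered ring. Read around it, the atoms run C8, N7, S9, C4, C2. S9 ends up bonded to N7 and C4, and C2 ends up bonded to C8 and C4. The chlorine stays on C4, the hydrogen stays on C2, and the ester-bearing ring stays on C8. The drawn product contains every atom of the two partners, and the ester group appears unchanged on both sides of the arrow.

What follows is electronic energy at B3LYP-D3(BJ)/def2-SVP in the gas phase wherever nothing else is named, with each barrier counted from the complex of the two partners. The bond orders are of Wiberg's kind, in the IAO basis. The atoms to watch are C8 and C2 on the one hand, S9 and C4 on the other. 2% into the stretch of the path in which the bonds change, the electronic energy at B3LYP-D3(BJ)/def2-SVP in the gas phase stands at 10.9 kcal/mol above the complex of the two partners; C8-C2 is 2.56 Å long (bond order 0.07), S9-C4 is 2.96 Å long (0.07).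

Where does the transition state lie? The transition state comes at 21% of the stretch of the path in which the bonds change. Judged by how far the bond changes have come, the transition state is early. How high is the climb to it? The calculation finds a barrier in electronic energy above the complex of the two partners at B3LYP-D3(BJ)/def2-SVP in the gas phase that comes to 14.2 kcal/mol. Beside it stands a barrier in electronic energy above the complex of the two partners at ωB97M-V/def2-TZVP//B3LYP-D3(BJ)/def2-SVP in the gas phase that comes to 16.3 kcal/mol. The path has a single stage.

How long are C8-C2 and S9-C4 beyond the transition state? 76% into the stretch of the path in which the bonds change, the electronic energy at B3LYP-D3(BJ)/def2-SVP in the gas phase stands at 40.3 kcal/mol below the complex of the two partners; C8-C2 is 1.59 Å long (bond order 1.04), S9-C4 is 2.20 Å long (0.87). The point at 76% of that stretch is not the path's end: its energy stands 38.7 kcal/mol above the minimum at the product end of the path. Over the step as a whole, the calculation gives a reaction energy in electronic energy between the minima at the two ends of the path at B3LYP-D3(BJ)/def2-SVP in the gas phase that comes to -79.0 kcal/mol. With the geometries unchanged, a better level, ωB97M-V/def2-TZVP, gives this step a reaction energy of -87.2 kcal/mol.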